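Problem as set: take `C[C:5]1(C)[C:6](=O)[CH2:3]1>>C[CH:5](C)[CH:3]=[C:6]=O`, the opening of a three-membered ring ketone to a ketene with a hydrogen shift. How high is the barrier above the reactant, and where does the transition state sit between the two sides?

The energies are electronic energies at B3LYP-D3/TZVP in the gas phase, each side as the set optimised it: the energies and the saddle point come from the RGD1 data set, which assigned the saddle point to this reaction with a trained classifier and reports no path followed from it at a DFT level. Ours are the bond orders (Wiberg, IAO basis) and the IAO charges, at B3LYP-D3(BJ)/def2-SVP on the set's geometries. The set lists the step the other way round, so the barrier at the set's level is counted from the set's energies of the saddle point and of the side told here as the reactant.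

Solution. Read the structures to begin with. In the reactant C3, C5 and C6 make up the ring; C5 carries two methyl groups, C6 carries the oxygen, and H3 sits on C3. In the product the ring is gone. C5-C6 breaks, C3-H3 breaks, C5-H3 forms, and C3-C6 rises to a double bond. At the transition state the reacting atoms C3, C5, C6 and H3 form a ring of four atoms.

What would one say from the structures alone? The forecaster reasoned that C5 takes on positive character as C5-C6 stretches, and that the two methyl groups on C5 should stabilise such a centre. It reasoned that H3 would then shift like a hydride toward that carbon, and that such a shift should be easy. The forecaster expected these effects and the opening of the small ring to keep the barrier down. It thought that the ring bond should be largely broken at the saddle point, since positive character would have to build at C5 to attract the hydrogen. The new bond to H3 was expected to be partly made, with the hydrogen bridging C3 and C5.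

Question one, the energies. For the climb the calculation gives a barrier above the reactant that comes to 53.3 kcal/mol. On that number: the blind forecast of 35.0 kcal/mol for the barrier lies 18.3 kcal/mol under the calculated value. The two sides differ by a -18.9 kcal/mol reaction energy, and the way back has a reverse barrier of 72.2 kcal/mol above the product.

Question two, the geometry at the saddle point. The optimised structure has C3-H3 at 1.41 Å and C5-C6 at 1.53 Å and C5-H3 at 1.22 Å at the transition state. For the ring bond, the forecast of 2.15 Å for C5-C6 is 0.62 Å longer than the calculated value. The forecast of 1.45 Å for C5-H3 is 0.23 Å longer than the calculated value.

Question three, how far each bond has come. In shares of the change: C3-H3 stands at 63% of its change in bond order, and C5-H3 stands at 60% of its change in bond order. The ring bond is the odd one out: C5-C6 stands at 12% of its change in bond order. The bond order of C3-H3 at the transition state, 0.35, is smaller than that of C5-C6, 0.85. C3-C6 shows a bond order of 1.26 for C3-C6 at the transition state. Averaged, the three forming and breaking bonds have made 45% of their change in bond order on average, and the saddle point is central.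

Answer: a barrier of 53.3 kcal/mol above the reactant at B3LYP-D3/TZVP; a central transition state.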